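How high is the barrier of this ring closure, and how far does the number differ from one setting to the next?

Let us begin with the groups on the reacting atoms, as drawn in `C/[N:4]=[N+:6](\C)[N-:3]C(=O)C(F)(F)F.C/[CH:2]=[CH:8]/CC#N>>C[N:4]1[N:6](C)[N:3](C(=O)C(F)(F)F)[C@@H:2](C)[C@@H:8]1CC#N`.

The left partner is a chain of three nitrogens. N4 carries a methyl group and is joined by a double bond to N6, which carries a second methyl group and a formal plus charge. N6 is joined by a single bond to N3, which carries the formal minus charge and a trifluoroacetyl group. The carbonyl carbon of that group stands right next to N3, and the trifluoromethyl group stands on the carbonyl carbon. The right partner is an alkene with one hydrogen on each of its two carbons. C2 carries a methyl group. C8 carries a methylene group, and the cyano group stands on that methylene.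

Now read the ends of the chain against the ends of the alkene. N3 and N4 are the two terminal nitrogens, and each has an alkene carbon to meet. The product as drawn tells which meets which: N4 sits on C8, and N3 sits on C2. The acylated end of the chain thus meets the carbon with the methyl group, and the other end meets the carbon with the cyano-bearing side chain.

Two bonds form in this step, N4-C8 and N3-C2. N4-N6 drops to a single bond, and C8-C2 drops to a single bond. Every atom of both partners stands in the product. The product as drawn has a five-membered ring of three nitrogens in a row and two carbons. N6 stands in the middle of the three nitrogens, keeps its methyl group and bears no formal charge as drawn. The saddle point of this step has the exo shape, and its height is what you asked about.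

No structure was relaxed in a solvent: each number there rests on single points at the gas-phase geometries and is set against the gas phase; energies are electronic, at B3LYP-D3(BJ)/def2-SVP, the barrier counted from the complex of the two partners; 0.5 kcal/mol or less counts as about the same.

For this step the calculation finds a barrier of 22.0 kcal/mol in the gas phase.

In the conductor-like model acetonitrile lowers the barrier by 0.8 kcal/mol and toluene lowers it by 0.3 kcal/mol: the second counts as about the same as in the gas phase.

In SMD acetonitrile lowers the barrier by 0.5 kcal/mol and toluene raises it by 0.1 kcal/mol: both count as about the same as in the gas phase.

For each solvent the two continuum models, the conductor-like one and SMD, give barriers within 0.5 kcal/mol of each other.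

The charges are IAO charges.

The labelled atoms are N3, N4 and N6 of the chain and C2 and C8 of the alkene, and at them N4-C8 and N3-C2 form while each of N4-N6 and C8-C2 drops to a single bond.

Signs aside, the labelled atoms bear 0.29 e less charge at the transition state than at the reactant end of the path.

Of every 100 steps computed alike whose labelled atoms bear over 0.10 e less charge, signs aside, at the transition state, acetonitrile in the conductor-like model lowers the barrier in 31, leaves it about the same in 35 and raises it in 34: this step is one of the 31 with the lower barrier; in SMD acetonitrile leaves this step's barrier about the same.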